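`CO[c:1]1oc(=O)[cH:7][cH:6][cH:3]1.CS[C:5]#[CH:2]`

Let us take this slowly and begin at the board. The first molecule is a six-membered ring with one ring oxygen and a carbonyl group. C1 carries the methoxy group and is bonded to the ring oxygen, while C7 carries a hydrogen and stands next to the carbonyl carbon. In the second molecule, C5 carries the methylthio group and C2, at the other end of the triple bond, carries a hydrogen. Here is the step as drawn: `CO[c:1]1oc(=O)[cH:7][cH:6][cH:3]1.CS[C:5]#[CH:2]>>CO[C@@:1]12OC(=O)[C@@H:7]([CH:6]=[CH:3]1)[CH:2]=[C:5]2SC`.

The step drawn here, read from left to right, is a Diels-Alder reaction of a 2-pyrone with an alkyne.

Reading the two sides against each other, we see two new bonds form, C7-C2 and C1-C5. C7-C6 drops to a single bond, C3-C1 drops to a single bond, and C6-C3 rises to a double bond. C2-C5 ends as a double bond.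

How high is the saddle point between these two sides? And which number do we mean when we say "the barrier"? We fix our convention now: the level is ωB97M-V/def2-TZVP//B3LYP-D3(BJ)/def2-SVP in the gas phase and the energies are given in electronic energy, unless something else is named; a barrier is counted from the separated molecules. On that footing, the calculation finds a barrier of 20.3 kcal/mol in electronic energy above the separated molecules at ωB97M-V/def2-TZVP//B3LYP-D3(BJ)/def2-SVP in the gas phase.

Now we go through the kinds of energy one at a time. Zero-point energy is the vibrational energy that a molecule keeps even at absolute zero. With that term included, we arrive at a barrier of 21.1 kcal/mol in electronic energy with zero-point energy above the separated molecules at ωB97M-V/def2-TZVP//B3LYP-D3(BJ)/def2-SVP in the gas phase. Alongside it, going from electronic energy to electronic energy with zero-point energy at B3LYP-D3(BJ)/def2-SVP in the gas phase moves the barrier, counted from the separated molecules, by 0.8 kcal/mol, which counts as about the same.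

What does enthalpy do to the picture? Here the saddle point stands at a barrier of 20.6 kcal/mol in enthalpy above the separated molecules at ωB97M-V/def2-TZVP//B3LYP-D3(BJ)/def2-SVP in the gas phase. Again, going from electronic energy to enthalpy at B3LYP-D3(BJ)/def2-SVP in the gas phase moves the barrier, counted from the separated molecules, by 0.3 kcal/mol, which counts as about the same.

Free energy is the next stop on our list, and the computed value is a barrier of 34.4 kcal/mol in free energy (harmonic, 1 atm) above the separated molecules at ωB97M-V/def2-TZVP//B3LYP-D3(BJ)/def2-SVP in the gas phase. At the other level, going from electronic energy to free energy (harmonic, 1 atm) at B3LYP-D3(BJ)/def2-SVP in the gas phase raises the barrier, counted from the separated molecules, by 14.1 kcal/mol.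

What happens when we change the treatment of the low modes? That choice brings us to a barrier of 34.8 kcal/mol in free energy (low modes after Grimme, 1 atm) above the separated molecules at ωB97M-V/def2-TZVP//B3LYP-D3(BJ)/def2-SVP in the gas phase. The matching shift is plain as well: going from electronic energy to free energy (low modes after Grimme, 1 atm) at B3LYP-D3(BJ)/def2-SVP in the gas phase raises the barrier, counted from the separated molecules, by 14.5 kcal/mol.

That leaves the standard state. With harmonic modes, we write down a barrier of 32.5 kcal/mol in free energy (harmonic, 1 M) above the separated molecules at ωB97M-V/def2-TZVP//B3LYP-D3(BJ)/def2-SVP in the gas phase. With the low modes after Grimme, the board carries a barrier of 32.9 kcal/mol in free energy (low modes after Grimme, 1 M) above the separated molecules at ωB97M-V/def2-TZVP//B3LYP-D3(BJ)/def2-SVP in the gas phase.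

Where does the step lead? The path ends with a -26.3 kcal/mol reaction energy in electronic energy between the minima at the two ends of the path at B3LYP-D3(BJ)/def2-SVP in the gas phase. It also ends with a -30.7 kcal/mol reaction energy in electronic energy between the minima at the two ends of the path at ωB97M-V/def2-TZVP//B3LYP-D3(BJ)/def2-SVP in the gas phase.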